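`CC[C@@H:7](C)[CH2:2][O:5][CH:6]=[O:1]>>CC[C:7](C)=[CH2:2].[O:5]=[CH:6][OH:1]`

`CO[C@@H:7](C)[CH2:2][O:5][CH:6]=[O:1]>>CO[C:7](C)=[CH2:2].[O:5]=[CH:6][OH:1]`

As drawn, from left to right, either reaction is an ester pyrolysis (syn elimination of an acid from a carboxylic or carbonic ester).

The single change between the two structures is the group on C7: an ethyl group in the 2-methylbutyl member, a methoxy group in the 2-methoxypropyl member. That group stands directly on a reacting atom, the carbon that carries H7. Each molecule is a formate ester. The formyl carbon C6 is double-bonded to O1 and single-bonded to O5, and O5 is joined to the methylene carbon C2. C2 is bonded to C7, which also carries a methyl group. In both reactions the H7-O1 bond forms, and the H7-C7 and C2-O5 bonds break. C7-C2 rises to a double bond, O5-C6 rises to a double bond, and C6-O1 drops to a single bond. The reacting atoms form a ring of six atoms at the transition state. Both reactions give formic acid and an alkene that bears a methyl group and the varied group on C7.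

Either member's barrier starts from the reactant at its lowest located minimum; the energies at both levels rest on the geometries optimised at B3LYP-D3(BJ)/def2-SVP; gaps of 1.0 kcal/mol or less are left uncalled; electronic energy and the gas phase apply to every barrier here.

The 2-methylbutyl member's barrier stands at 50.8 kcal/mol and the 2-methoxypropyl member's at 53.4 kcal/mol at B3LYP/def2-SVP; between the two lies a gap of 2.6 kcal/mol, the 2-methylbutyl member being the lower.

The barriers at B3LYP-D3(BJ)/def2-SVP are 49.8 kcal/mol for the 2-methylbutyl member and 53.0 kcal/mol for the 2-methoxypropyl member, a gap of 3.2 kcal/mol with the 2-methylbutyl member as the lower.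

Going from B3LYP/def2-SVP to B3LYP-D3(BJ)/def2-SVP, the barrier of the 2-methylbutyl member moves by -1.0 kcal/mol, that of the 2-methoxypropyl member by -0.4 kcal/mol; the gap, the 2-methoxypropyl member's barrier less the 2-methylbutyl member's, goes from +2.6 kcal/mol to +3.2 kcal/mol: a move of 0.6 kcal/mol.

For the 195 pairs counted in this class, which 212 reactions make up, the sizes of the moves have these medians: 0.4 kcal/mol for a barrier, 0.3 kcal/mol for a gap; for eight of ten gaps the move is 0.9 kcal/mol or less; 143 of the pairs have a gap that is called at B3LYP/def2-SVP: at B3LYP-D3(BJ)/def2-SVP the order is kept in 132 of these, turned round in none and too close to call in 11; the class's count takes in this pair too.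

With a further pair of the class in view, what the gap is at B3LYP/def2-SVP serves as the estimate at B3LYP-D3(BJ)/def2-SVP, and eight of ten stay within 0.9 kcal/mol of that; a barrier by itself moves by 0.4 kcal/mol in the median, more than a gap (0.3 kcal/mol) but less than twice as far; none of these numbers says how accurate either level is.

This pair's own move of the gap, 0.6 kcal/mol, lies within the 0.9 kcal/mol that covers eight cases of ten; the 2-methylbutyl member has the lower barrier at B3LYP/def2-SVP and at B3LYP-D3(BJ)/def2-SVP alike: the order holds.

How often such an estimate holds was counted on some computed cases of the class; for further cases it may hold less often.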